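Start at the reactant end and trust only what is drawn. Here is the step: `c1ccc([C:5]#[N+:6][S-:2])cc1.Fc1c(F)c(F)c([CH:9]=[CH2:1])c(F)c1F>>Fc1c(F)c(F)c([C@@H:9]2[C:5](c3ccccc3)=[N:6][S:2][CH2:1]2)c(F)c1F`. On the left stand two molecules. One has a phenyl ring on C5, C5 is triple-bonded to N6, and N6 carries S2, with a formal plus on N6 and a formal minus on S2. The other has a benzene ring with five fluorine atoms on C9, and C9 is double-bonded to the methylene end C1.

As drawn, from left to right, this step is a 1,3-dipolar cycloaddition of a nitrile sulfide to an alkene.

The drawing demands this much. Two bonds form, C5-C9 and S2-C1. C9-C1 drops to a single bond. C5-N6 is drawn triple on the left and double on the right. On the right, C5 still bears the phenyl ring, C9 still bears the fluorinated ring, and N6 is bonded to S2 with no formal charge on either. The product holds a five-membered ring with one sulfur atom and one nitrogen atom side by side. How high the path climbs and where its transition state lies are open, and the drawing is silent on both.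

Throughout, the level is B3LYP-D3(BJ)/def2-SVP in the gas phase, the energies are given in electronic energy and a barrier is counted from the complex of the two partners, unless something else is named. Also, charges are IAO charges and bond orders are Wiberg bond orders in the IAO basis.

Now look at C5 and C9, then at S2 and C1: how far apart do these pairs stand near the start of the stretch, and at what energy? Once 4% of the stretch of the path in which the bonds change lies behind, the electronic energy at B3LYP-D3(BJ)/def2-SVP in the gas phase has come to 5.8 kcal/mol above the complex of the two partners; C5-C9 measures 2.79 Å (bond order 0.03), S2-C1 measures 2.88 Å (0.09).

Next, the plain test: where on the stretch does the transition state lie? 47% of the stretch of the path in which the bonds change lies before the transition state. And how far have the bond changes come there? Judged by how far the bond changes have come at the transition state, 35% on average (under 40% early, over 60% late), the transition state is early; the per cent of the stretch says where it lies on the way, which is another measure. Along the path the bonds change in one stage.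

How high does that transition state stand? The climb comes out as a barrier that comes to 13.9 kcal/mol in electronic energy above the complex of the two partners at B3LYP-D3(BJ)/def2-SVP in the gas phase. Beside it stands a barrier that comes to 14.2 kcal/mol in electronic energy above the complex of the two partners at ωB97M-V/def2-TZVP//B3LYP-D3(BJ)/def2-SVP in the gas phase.

Now return to C5-C9 and S2-C1. What do these two bonds measure, and what bond orders do they carry, at the close of the stretch? Once 100% of the stretch of the path in which the bonds change lies behind, the electronic energy at B3LYP-D3(BJ)/def2-SVP in the gas phase has come to 16.7 kcal/mol below the complex of the two partners; C5-C9 measures 1.61 Å (bond order 0.90), S2-C1 measures 2.02 Å (0.91).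

The point at 100% of that stretch is not the path's end: its energy stands 12.4 kcal/mol above the minimum at the product end of the path. The calculation finds a reaction energy that comes to -29.1 kcal/mol in electronic energy between the minima at the two ends of the path at B3LYP-D3(BJ)/def2-SVP in the gas phase. On the same geometries the more reliable ωB97M-V/def2-TZVP gives this step a reaction energy of -40.7 kcal/mol.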